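What sits on the reacting atoms of this carbene, and which bonds change between them?

Start with the left-hand structure, `C[N:7](C)[C:3][CH2:6]Oc1ccccc1`: C3 bears a dimethylamino group through N7, and its neighbour C6 bears a phenoxy group. The right-hand structure is `C[N:7](C)/[CH:3]=[CH:6]/Oc1ccccc1`.

As drawn, from left to right, this step is a 1,2-shift of hydrogen in a singlet carbene.

Let us count the bonds around each reacting atom on the left, one atom at a time. C3 has two bonds as drawn, one to N7 and one to C6, and it carries no hydrogen. N7 has three bonds: one to C3 and one to each of its two methyl groups. C6 has four bonds: one to C3, one to the oxygen of the phenoxy group, and two to hydrogens. One of those two hydrogens is named H6, and that is the reacting hydrogen. The oxygen and the unnamed hydrogen stay on C6 on both sides of the arrow. No atom on either side carries a formal charge as drawn.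

Now compare the two drawings. H6-C6 breaks and H6-C3 forms in the same step, and C6-C3 rises to a double bond. The two methyl groups stay as they are on N7. The benzene ring of the phenoxy group has six carbons, and it is drawn the same on both sides.

What is new in the product is the hydrogen on C3 and the double bond C6-C3, so C3 now bears N7 and the former H6, and C6 bears the phenoxy oxygen and a single hydrogen.

B3LYP-D3(BJ)/def2-SVP, gas phase, for energies, geometries and harmonic frequencies alike; in this class one molecule passes through the saddle point, and both barriers count from the reactant at its lowest located minimum.

Zero-point energy is what a molecule's vibrations keep at absolute zero; a barrier takes in its change from starting point to saddle point.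

34.1 kcal/mol in electronic energy, 30.7 kcal/mol with zero-point energy: a correction of -3.4 kcal/mol.

In the 117 reactions counted for this class the median correction is -2.0 kcal/mol, four in five from -2.6 kcal/mol to -1.6 kcal/mol.

Taking 2.0 kcal/mol off the electronic barrier of each of these reactions gave the one with zero-point energy to within 0.6 kcal/mol in at least four cases in five: the margin to keep.

For this reaction the median correction gives 32.1 kcal/mol, the computed barrier 30.7 kcal/mol: a gap of 1.4 kcal/mol, outside the margin.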